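What can be read off the drawing before any number is asked for? The reactant `Cc1ccc(/[CH:3]=[CH:4]/[O:7][CH2:2][CH:8]=[CH2:1])cc1` holds an oxygen, O7, between two unsaturated arms. On one side O7 is bonded to C4, which is double-bonded to C3, and C3 carries a benzene ring with a methyl group at its far position. On the other side O7 is bonded to the methylene carbon C2, which leads through C8 to the terminal methylene carbon C1. In the product `Cc1ccc([C@@H:3]([CH2:1][CH:8]=[CH2:2])[CH:4]=[O:7])cc1` the ring-bearing carbon C3 is tied to C1, C4 and O7 make up an aldehyde group, and C2 has become the free alkene end.

Which bonds must change, then? C3-C1 forms. O7-C2 breaks. C4-O7 rises to a double bond and C2-C8 rises to a double bond. C3-C4 drops to a single bond and C8-C1 drops to a single bond. The reacting atoms form a ring of six atoms at the transition state, and its shape is a chair.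

What would one expect from the structures alone? The forecaster reasoned that the aryl group stabilises the starting enol ether through conjugation, and it reasoned that the same group would spread out the radical-like character gathering on C3 at the top. The forecaster thought that the oxygen would let its bond to the allyl carbon loosen readily, since the departing unit should be stabilised as a nascent aldehyde. Cleavage was therefore expected to run ahead of the making of the new carbon-carbon bond. The forecaster pictured one continuous motion, so a single stage with no intermediate was expected. The forecaster judged that the two effects of the aryl group should roughly cancel, and it concluded that the top would sit centrally. The barrier was expected in the usual range for such ether rearrangements, with a slight lowering from the aryl group.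

Before any of this is tested, two conventions have to be fixed. On energies: unless something else is named, an energy here is an electronic energy at B3LYP-D3(BJ)/def2-SVP in the gas phase, and a barrier is counted from the minimum at the reactant end of the path. On bonds: by bond order is meant the Wiberg bond order in the IAO basis.

How high is the top? The path passes over a barrier in electronic energy above the minimum at the reactant end of the path at B3LYP-D3(BJ)/def2-SVP in the gas phase that comes to 24.9 kcal/mol. A second treatment on the same geometry yields a barrier in electronic energy above the minimum at the reactant end of the path at ωB97M-V/def2-TZVP//B3LYP-D3(BJ)/def2-SVP in the gas phase that comes to 30.0 kcal/mol. As to the height, the blind forecast of 27.0 kcal/mol for the barrier in electronic energy above the minimum at the reactant end of the path at B3LYP-D3(BJ)/def2-SVP in the gas phase came out 2.1 kcal/mol too high.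

Where on the path does that top lie? The transition state comes at 38% of the stretch of the path in which the bonds change. The blind forecast that the transition state would be central holds: judged by how far the bond changes have come, the transition state is central.

What do the two sigma bonds look like just past the top? Look at the gap between C3 and C1 and at the gap between O7 and C2: 49% into the stretch of the path in which the bonds change, the electronic energy at B3LYP-D3(BJ)/def2-SVP in the gas phase stands at 23.6 kcal/mol above the minimum at the reactant end of the path; C3-C1 is 2.28 Å long (bond order 0.40), O7-C2 is 2.09 Å long (0.26).

Do the two bonds keep pace? O7-C2 is half changed at 34% of the stretch of the path in which the bonds change, and C3-C1 is half changed at 56% of that stretch. Concerning the sequence, the blind forecast that O7-C2 would change before C3-C1 along the path holds: along the path C3-C1 lags behind O7-C2.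

Is there any resting place between the ends? On the shape of the profile, the forecast that the path would run in one stage holds: the path has a single stage.

What remains to be checked is the product end, where the new carbon-carbon contact and the old ether contact are again the things to inspect: 96% into the stretch of the path in which the bonds change, the electronic energy at B3LYP-D3(BJ)/def2-SVP in the gas phase stands at 1.7 kcal/mol below the minimum at the reactant end of the path; C3-C1 is 1.65 Å long (bond order 0.89), O7-C2 is 2.50 Å long (0.03).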